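`COC(=O)c1ccc([C@@H:9]2[CH:7]=[CH:3][CH2:2][S@@:8](=O)[O:4]2)cc1`

Let me work through this one step at a time. One position varies: the group on C9. Six groups go there: 4-(methoxycarbonyl)phenyl, 2-methoxyphenyl, 3-nitrophenyl, 4-bromophenyl, 4-acetylphenyl and 3-methoxyphenyl. Each is a benzene ring bonded to C9 through one ring carbon.

I take one member as my model: `COC(=O)c1ccc([C@@H:9]2[CH:7]=[CH:3][CH2:2][S@@:8](=O)[O:4]2)cc1>>COC(=O)c1ccc(/[CH:9]=[CH:7]\[CH:3]=[CH2:2])cc1.O=[S:8]=[O:4]`. I start with the reactant, `COC(=O)c1ccc([C@@H:9]2[CH:7]=[CH:3][CH2:2][S@@:8](=O)[O:4]2)cc1`. Its central ring has six atoms: C9, C7, C3, C2, S8 and O4. C9 carries the benzene ring and is bonded to O4 and C7. C7 and C3 share the double bond of that ring. C2 is a methylene between C3 and S8. S8 is bonded to O4 and bears one further oxygen outside the ring.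

Now I read the other side of the arrow. C2-S8 breaks. C9-O4 breaks. Two bonds break and none forms. C3-C7 drops to a single bond. C2-C3 rises to a double bond. C7-C9 rises to a double bond. O4-S8 rises to a double bond. The four carbons end up in the diene `C=C/C=C\c1ccc(C(=O)OC)cc1`, and S8 leaves with its two oxygens as `O=S=O`. At the transition state the reacting atoms form a ring of six atoms, in each of the six members.

What differs lies outside that ring, on the benzene ring at C9. I sort the members by the place of the group. Three carry it across the ring from the carbon bonded to C9: the 4-(methoxycarbonyl)phenyl, 4-bromophenyl and 4-acetylphenyl members. Two carry it with one ring carbon in between: the 3-nitrophenyl and 3-methoxyphenyl members. One carries it on the ring carbon right beside that carbon: the 2-methoxyphenyl member, `COc1ccccc1[C@H]1C=CC[S@](=O)O1`.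

I also sort them by the atom that joins the group to the ring. The ester and acetyl groups join through a carbonyl carbon. Both methoxy groups join through oxygen. The nitro group joins through a positively charged nitrogen. Bromine is a single atom.

That is all the drawing tells me. Two questions stay open. How high is the barrier in each member? And which other quantity changes from member to member along with it?

I fix my terms for the energies: the level is ωB97M-V/def2-TZVP//B3LYP-D3(BJ)/def2-SVP in the gas phase and the energies are given in electronic energy, unless something else is named; a barrier is counted from the reactant at its lowest located minimum.

I begin with two groups at different places on the ring: the barrier in electronic energy above the reactant at its lowest located minimum at ωB97M-V/def2-TZVP//B3LYP-D3(BJ)/def2-SVP in the gas phase for the 4-(methoxycarbonyl)phenyl member, 26.0 kcal/mol, is lower than that for the 2-methoxyphenyl member, 27.1 kcal/mol. Now the nitro group beside the bromine: the barrier in electronic energy above the reactant at its lowest located minimum at ωB97M-V/def2-TZVP//B3LYP-D3(BJ)/def2-SVP in the gas phase for the 3-nitrophenyl member, 26.3 kcal/mol, and that for the 4-bromophenyl member, 25.9 kcal/mol, are about the same. Then the acetyl group beside the remaining methoxy group: the barrier in electronic energy above the reactant at its lowest located minimum at ωB97M-V/def2-TZVP//B3LYP-D3(BJ)/def2-SVP in the gas phase for the 4-acetylphenyl member, 26.0 kcal/mol, and that for the 3-methoxyphenyl member, 25.6 kcal/mol, are about the same. That covers all six. For the whole set I note a range of 1.5 kcal/mol between the lowest and the highest value of the barrier in electronic energy above the reactant at its lowest located minimum at ωB97M-V/def2-TZVP//B3LYP-D3(BJ)/def2-SVP in the gas phase in the series. I also note a range of 1.9 kcal/mol between the lowest and the highest value of the barrier in electronic energy above the reactant at its lowest located minimum at B3LYP-D3(BJ)/def2-SVP in the gas phase in the series.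

Next quantity: the energy of the whole step, out to the two separate products. In rising order of the reaction energy in electronic energy between the separate, relaxed molecules of the two sides at ωB97M-V/def2-TZVP//B3LYP-D3(BJ)/def2-SVP in the gas phase: the 2-methoxyphenyl member, 7.8 kcal/mol, and the 3-nitrophenyl member, 8.3 kcal/mol, and the 4-(methoxycarbonyl)phenyl member, 8.3 kcal/mol, and the 4-acetylphenyl member, 8.4 kcal/mol, and the 4-bromophenyl member, 8.5 kcal/mol, and the 3-methoxyphenyl member, 8.7 kcal/mol, about the same.

Now a length. C2-S8 is one of the two breaking bonds. How long is it at the transition state? In rising order of the length of C2-S8 at the transition state: the 2-methoxyphenyl member, 2.16 Å; the 3-methoxyphenyl member, 2.22 Å, and the 4-acetylphenyl member, 2.22 Å, and the 3-nitrophenyl member, 2.23 Å, and the 4-(methoxycarbonyl)phenyl member, 2.23 Å, and the 4-bromophenyl member, 2.23 Å, about the same.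

The other breaking bond is C9-O4. I take one member from each place on the ring. The optimised structures have C9-O4 measuring 2.00 Å at the transition state of the 2-methoxyphenyl member, C9-O4 measuring 2.00 Å at the transition state of the 3-nitrophenyl member and C9-O4 measuring 2.01 Å at the transition state of the 4-(methoxycarbonyl)phenyl member.

I move from lengths to bond orders. By bond order is meant the Wiberg bond order in the IAO basis, at B3LYP-D3(BJ)/def2-SVP. How far have the two breaking bonds come at the saddle point? I take the member with its group beside the ring carbon: the two breaking bonds have made 51% of their change in bond order on average at the transition state of the 2-methoxyphenyl member. Then I take one with its group across the ring: the two breaking bonds have made 57% of their change in bond order on average at the transition state of the 4-bromophenyl member. Where on the path does the saddle point stand? The transition state is central in all six members.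

One quantity is left: how evenly the two bonds change. For the two methoxy rings I read a synchronicity of 0.89 at the transition state of the 3-methoxyphenyl member and a synchronicity of 0.84 at the transition state of the 2-methoxyphenyl member. For the three rings with the group across from C9 I read a synchronicity of 0.90 at the transition state of the 4-(methoxycarbonyl)phenyl member, a synchronicity of 0.90 at the transition state of the 4-bromophenyl member and a synchronicity of 0.90 at the transition state of the 4-acetylphenyl member. Then comes a synchronicity of 0.91 at the transition state of the 3-nitrophenyl member.

I go back once more to the 2-methoxyphenyl ring. Which of its two breaking bonds, C2-S8 or C9-O4, has come further? At the transition state of the 2-methoxyphenyl member, C2-S8 is less advanced than C9-O4.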